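`O=[c:6]1[o:4][n:8][c:2](-[c:1]2c(F)c(F)c(F)c(F)c2F)[o:7]1>>O=[C:6]=[O:4].Fc1c(F)c(F)[c:1]([N:8]=[C:2]=[O:7])c(F)c1F`

`COc1cc[c:1](-[c:2]2[n:8][o:4][c:6](=O)[o:7]2)cc1>>COc1cc[c:1]([N:8]=[C:2]=[O:7])cc1.O=[C:6]=[O:4]`

The pair shown is made of two reactions of a single class: each time, from left to right as drawn, a loss of carbon dioxide from a dioxazolone to an isocyanate (the Lossen type).

Both the pentafluorophenyl member and the 4-methoxyphenyl member have one molecule on the left-hand side: a five-membered ring that carries an aryl group and a carbonyl oxygen. The ring atoms run C2, N8, O4, C6, O7, with the aryl group joined through its carbon C1 to C2 and the carbonyl oxygen on C6. The right-hand side holds two molecules in both members: carbon dioxide, made of C6, O4 and that carbonyl oxygen, and an aryl isocyanate, with the chain C1, N8, C2, O7.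

Between the two sides the same bonds change in both members. C1-N8 is the new bond, so the aryl group stands on nitrogen on the right-hand side. Three bonds are gone: C1-C2, N8-O4 and C6-O7. C2-O7 rises to a double bond, and O4-C6 rises to a double bond too.

The one group that is changed is the aryl group. In the pentafluorophenyl member, a fluorine stands on each of the five ring carbons besides C1: two of them next to C1, three further off. In the 4-methoxyphenyl member, a methoxy group stands on the ring carbon opposite C1, further off, and hydrogens hold the remaining four positions. On both sides of each reaction, this group is attached through C1, an atom whose bonds change.

Either member's reaction energy is a difference between the separate, relaxed molecules of the two sides: right-hand side less left-hand side; the reaction energies compared come from the single level B3LYP-D3(BJ)/def2-SVP, for the gas phase; lower means more negative or less positive, and a lower member is named only where the two differ by more than 1.0 kcal/mol; the four numbers rest on the structures optimised at B3LYP-D3(BJ)/def2-SVP, on which the harmonic frequencies are computed at the same level; free energy is meant at 298.15 K, with each molecule as an ideal gas at 1 atm; where one molecule becomes two, vibration is traded for the free motion of a further molecule, and the entropy so gained puts the reaction energy in free energy below the electronic one.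

The pentafluorophenyl member has a reaction energy of -45.7 kcal/mol in electronic energy, the 4-methoxyphenyl member one of -38.9 kcal/mol; the pentafluorophenyl member's reaction energy is the lower of the two, by 6.8 kcal/mol.

Taken in free energy, the reaction energy is -59.5 kcal/mol in the pentafluorophenyl member's case and -53.2 kcal/mol in the 4-methoxyphenyl member's; the two differ by 6.3 kcal/mol, with the pentafluorophenyl member the lower.

Run the 4-methoxyphenyl member's reaction forwards and the pentafluorophenyl member's backwards, on paper: the energy of that exchange is the 4-methoxyphenyl member's reaction energy less the pentafluorophenyl member's.

The shifts from electronic energy to free energy are -13.8 kcal/mol (the pentafluorophenyl member) and -14.3 kcal/mol (the 4-methoxyphenyl member); the difference was +6.8 kcal/mol and becomes +6.3 kcal/mol: a change of 0.5 kcal/mol.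

From 190 reactions of this class 269 pairs were formed and counted: the median shift of a reaction energy is 14.1 kcal/mol in size, the median change of a difference 0.3 kcal/mol; eight in ten differences change by 0.6 kcal/mol or less; ranking is possible in electronic energy for 104 pairs: in free energy the ranking comes out the same in 93, opposite in none, too close to call in 11; the pairs counted for the class include this pair.

For a pair of the class that was not counted, the difference in electronic energy is kept as the estimate in free energy, with 0.6 kcal/mol either way covering eight cases out of ten; in 93 of the 104 ranked pairs the lower member stays the same; a difference changes by 0.3 kcal/mol in the median, a reaction energy on its own shifts by 14.1 kcal/mol: at least twice as much; the accuracy of the harmonic treatment is not what these counts test.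

This pair's own difference changes by 0.5 kcal/mol between the two settings, within the rule's 0.6 kcal/mol; and the pentafluorophenyl member keeps the lower reaction energy from electronic energy to free energy.

How often such an estimate holds was counted on some computed cases of the class; for further cases it may hold less often.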